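In the reaction `Cl[c:5]1nc[cH:9][n:1][n:8]1.COC(C[C:4]#[CH:2])OC>>COC(C[c:4]1[cH:9]cn[c:5](Cl)[cH:2]1)OC.[N:1]#[N:8]`, chlorine sits on C5 of the triazine and hydrogen on C9, while the alkyne carries hydrogen on C2 and a methylene group on C4. As drawn, from left to right, this step is a Diels-Alder reaction of a triazine or pyridazine with an alkyne in which dinitrogen leaves in the same kinetic step. From the saddle point the path followed at this level leads down to the aromatic ring and dinitrogen and passes the bicyclic adduct's geometry without stopping at a minimum. The triazine `Cl[c:5]1nc[cH:9][n:1][n:8]1` is a six-membered ring of three carbon and three nitrogen atoms, with N8 bonded to C5 and N1 bonded to C9. C5 and C9 are separated by N8 and N1 on one side of the ring and by the unlabelled nitrogen and its neighbouring carbon on the other. The alkyne `[CH:2]#[C:4]CC(OC)OC` is terminal, with C2 and C4 joined by the triple bond. Its methylene group links C4 to a carbon bearing two methoxy groups, a dimethyl acetal. Two bonds form: C5-C2 joins the chlorine-bearing ring carbon to the terminal alkyne carbon, and C9-C4 joins the other ring carbon to the substituted alkyne carbon. Two bonds break, C5-N8 and N1-C9, and N1 and N8 leave as dinitrogen `N#N`, held by a triple bond, while the C2-C4 triple bond becomes an aromatic ring bond. The new ring in the pyridine `COC(C[c:4]1[cH:9]cn[c:5](Cl)[cH:2]1)OC` takes its nitrogen from the unlabelled triazine nitrogen; C5 now bears chlorine beside that nitrogen, C4 bears the methylene group, and C2 and C9 each bear hydrogen. The geometries come from B3LYP-D3(BJ)/def2-SVP; the barriers, electronic energies in the gas phase, count from the separated molecules. From B3LYP-D3(BJ)/def2-SVP to ωB97M-V/def2-TZVP this step's barrier goes from 17.5 kcal/mol to 22.3 kcal/mol: by +4.8 kcal/mol. The class's own record, 296 steps computed alike: a median move of +4.1 kcal/mol, eight of ten from +3.0 kcal/mol to +6.4 kcal/mol: this step lies inside that span. For a next step computed alike, put the ωB97M-V/def2-TZVP barrier at the B3LYP-D3(BJ)/def2-SVP barrier plus the class's median, allowance 2.3 kcal/mol: for eight of ten or more of the counted steps the allowance was enough. With nothing added this step's barriers at B3LYP-D3(BJ)/def2-SVP and at ωB97M-V/def2-TZVP lie 4.8 kcal/mol apart; once the median is added the distance is 0.7 kcal/mol (the sum: 21.6 kcal/mol): within the allowance. The 296 steps counted include this step.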